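Here is the step on the board, so read it with me: `C=[C:9]([O:6]O)[C:5](=C)[C:3](C)=O>>C[C:3](=O)[O:6]O.C=[C:9]=[C:5]=C`. At first sight the forecaster pictured a concerted shift through a four-membered ring of C3, C5, C9 and O6.

Now check what you can read straight off the labels. C3 carries a methyl group and a carbonyl oxygen, and it starts out bonded to C5. O6 starts out bonded to C9, and it carries a second oxygen. On the right-hand side, C3-O6 forms, C3-C5 breaks and C9-O6 breaks, and C9-C5 rises to a double bond. The two methylene ends stay where they are, on C9 and C5.

So how costly should all that be? The forecaster argued that a four-centre shift would be geometrically forced and poorly matched in its orbitals. It reasoned that the acyl group could not relieve the cost of that ring, even with its carbonyl. The forecaster judged one product comfortable and the other costly, and it concluded that the products would be not much more stable than the reactant. The forecaster expected the barrier to carry the full cost of the four-centre geometry, and it guessed a figure to match.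

What about the lengths at the transition state? The forecaster pictured C3 as only partially bonded to O6 during the stretching of C3-C5, and it guessed a value for C3-O6 to match. The forecaster expected C9-O6 to be moderately extended. It reasoned that O6 would loosen readily once C3 began to approach. The forecaster reasoned that bond-making and bond-breaking would have come equally far, and it concluded that the transition state would be central.

Now turn to the calculation. The saddle point carries a single imaginary frequency of 596i cm-1. How much does it cost you to get there? Unless something else is named, an energy here is an electronic energy at ωB97M-V/def2-TZVP on geometries from B3LYP-D3(BJ)/def2-SVP in the gas phase, and a barrier is counted from the minimum at the reactant end of the path. In the calculation, on the geometries optimised at B3LYP-D3(BJ)/def2-SVP, the saddle point's and those of the minima on both sides, the barrier in electronic energy above the minimum at the reactant end of the path in the gas phase comes to 76.1 kcal/mol at B3LYP-D3(BJ)/def2-SVP, 79.9 kcal/mol at M06-2X/def2-TZVP and 78.7 kcal/mol at ωB97M-V/def2-TZVP. The blind forecast of 50.0 kcal/mol for the barrier in electronic energy above the minimum at the reactant end of the path at ωB97M-V/def2-TZVP//B3LYP-D3(BJ)/def2-SVP in the gas phase lies 28.7 kcal/mol under the calculated value. The energy profile also carries a reaction energy of 24.7 kcal/mol in electronic energy between the minima at the two ends of the path at ωB97M-V/def2-TZVP//B3LYP-D3(BJ)/def2-SVP in the gas phase. At this level the products lie well above the reactant, higher than the forecaster expected.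

Next, the geometry, one bond at a time. Take C3-O6. The path ends with a C3-O6 distance of 1.35 Å at the product end of the path, and the saddle point has a C3-O6 distance of 1.57 Å at the transition state. As for this bond, the forecast of 2.00 Å for C3-O6 is 0.43 Å longer than the calculated value. Now go across the ring to C9-O6. The path opens with a C9-O6 distance of 1.36 Å at the reactant end of the path, and the saddle point has a C9-O6 distance of 2.20 Å at the transition state. The forecast of 1.78 Å for C9-O6 is 0.42 Å shorter than the calculated value. C3-C5 completes the set: the path opens with a C3-C5 distance of 1.51 Å at the reactant end of the path, and the saddle point has a C3-C5 distance of 1.71 Å at the transition state.

How far has each bond come? For that you need one more convention: bond orders are Wiberg bond orders in the IAO basis and charges are IAO charges, at B3LYP-D3(BJ)/def2-SVP. The saddle point shows a bond order of 0.69 for C3-O6 at the transition state, a bond order of 0.63 for C3-C5 and a bond order of 0.20 for C9-O6. The fourth changing bond has a bond order of 1.38 for C9-C5. What do the atoms at the heart of the ring carry? O6 has a charge of -0.18 e on O6 at the reactant end of the path and a charge of -0.27 e on O6 at the transition state. The same pair for C3 reads as a charge of 0.39 e on C3 at the reactant end of the path and a charge of 0.45 e on C3 at the transition state.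

Now express the bond orders as progress. C3-O6 has made 63% of its change in bond order. C3-C5 has made 37% of its change in bond order, and C9-O6 has made 82% of its change in bond order. The three forming and breaking bonds have made 61% of their change in bond order on average, with a synchronicity of 0.81 at the transition state. And the imaginary mode, what does it move? Of the stretching of the three forming and breaking bonds in the imaginary mode, C9-O6 makes up 42%.

Now the sequence of events. C9-O6 is further along than C3-C5 at the transition state, and along the path C9-O6 changes before C3-C5. The path runs in one stage. Finally, the look of the saddle point: the blind forecast that the transition state would be central does not hold: the transition state is late.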